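I start with the drawn structures. The diene `C[C:1]1=[CH:8][CH:9]=[CH:5]C1` is a five-membered carbon ring. C1 bears a methyl group and is joined to the ring methylene. C5 is joined to that same methylene and carries a hydrogen. C8 and C9 lie between them, each with one hydrogen. The partner `N#C/[CH:6]=[CH:4]/C#N` is an alkene, C6 and C4, with one cyano group on each carbon, drawn trans.

Now the product, `C[C@@:1]12C[C@@H:5]([CH:9]=[CH:8]1)[C@H:4](C#N)[C@H:6]2C#N`. C1-C6 forms. C5-C4 forms. C8-C9 rises to a double bond. C1-C8 drops to a single bond, C9-C5 drops to a single bond, and C6-C4 drops to a single bond. At the saddle point the reacting atoms form a ring of six atoms. I commit to that: two new bonds, one step.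

The saddle point and the minima on both sides were optimised at B3LYP-D3(BJ)/def2-SVP. Every other level is a single point on those geometries. How high is the barrier at the geometry's own level? What does each of the other levels do to it?

I need a convention before any energy: unless something else is named, an energy here is an electronic energy at B3LYP-D3(BJ)/def2-SVP in the gas phase, and a barrier is counted from the separated molecules.

I take the shifts one level at a time, keeping the basis set while the name in front changes. Set against B3LYP-D3(BJ)/def2-SVP, PBE0-D3(BJ)/def2-SVP//B3LYP-D3(BJ)/def2-SVP lowers the barrier, counted from the separated molecules, by 2.9 kcal/mol, both in electronic energy in the gas phase. Next I keep that name and take the other basis set. Set against B3LYP-D3(BJ)/def2-SVP, PBE0-D3(BJ)/def2-TZVP//B3LYP-D3(BJ)/def2-SVP moves the barrier, counted from the separated molecules, by 0.7 kcal/mol, which counts as about the same, both in electronic energy in the gas phase. One level remains. Set against B3LYP-D3(BJ)/def2-SVP, ωB97X-D/def2-TZVP//B3LYP-D3(BJ)/def2-SVP raises the barrier, counted from the separated molecules, by 6.5 kcal/mol, both in electronic energy in the gas phase.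

Now the barriers themselves, same order. For the geometry's own level the calculation finds a barrier of 4.0 kcal/mol in electronic energy above the separated molecules at B3LYP-D3(BJ)/def2-SVP in the gas phase. The next single point yields a barrier of 1.1 kcal/mol in electronic energy above the separated molecules at PBE0-D3(BJ)/def2-SVP//B3LYP-D3(BJ)/def2-SVP in the gas phase. Then comes a barrier of 3.4 kcal/mol in electronic energy above the separated molecules at PBE0-D3(BJ)/def2-TZVP//B3LYP-D3(BJ)/def2-SVP in the gas phase. The remaining level has a barrier of 10.5 kcal/mol in electronic energy above the separated molecules at ωB97X-D/def2-TZVP//B3LYP-D3(BJ)/def2-SVP in the gas phase.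

What about the energy of the whole step? The optimised structures give a reaction energy in electronic energy between the separate, relaxed molecules of the two sides at B3LYP-D3(BJ)/def2-SVP in the gas phase that comes to -28.4 kcal/mol. Next in line stands a reaction energy in electronic energy between the separate, relaxed molecules of the two sides at PBE0-D3(BJ)/def2-SVP//B3LYP-D3(BJ)/def2-SVP in the gas phase that comes to -38.5 kcal/mol. After it I note a reaction energy in electronic energy between the separate, relaxed molecules of the two sides at PBE0-D3(BJ)/def2-TZVP//B3LYP-D3(BJ)/def2-SVP in the gas phase that comes to -34.3 kcal/mol. I close with a reaction energy in electronic energy between the separate, relaxed molecules of the two sides at ωB97X-D/def2-TZVP//B3LYP-D3(BJ)/def2-SVP in the gas phase that comes to -31.4 kcal/mol.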